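`C[N:6](C)/C(O)=[C:8](/O)[CH3:9]`

Let us put the bond changes on the board. C9-N6 forms and C9-C8 breaks, and that is the whole list. Here is the reaction with its labels: `C[N:6](C)/C(O)=[C:8](/O)[CH3:9]>>C[N+:6](C)(/C(O)=[C-:8]/O)[CH3:9]`.

In the reactant `C[N:6](C)/C(O)=[C:8](/O)[CH3:9]` the methyl carbon C9 is attached to C8, one end of the carbon-carbon double bond, and C8 also carries a hydroxyl group. The other alkene carbon carries a second hydroxyl group and the dimethylamino nitrogen N6. In the product `C[N+:6](C)(/C(O)=[C-:8]/O)[CH3:9]` the methyl group is attached to N6. As drawn, the nitrogen now has four carbon neighbours and a formal positive charge, and C8 is left with a formal negative charge. So a methyl group walks from carbon to nitrogen across the alkene carbon that lies between them. At the saddle point the reacting atoms form a ring of four atoms.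

The saddle point and the minima on both sides of it were optimised at B3LYP-D3(BJ)/def2-SVP, and we carry those geometries over to two further levels. What we want to know at this board is this: how high is the climb for the methyl shift, and how many kilocalories does the number move when the level changes?

Our convention for the energies is this: unless something else is named, an energy here is an electronic energy at B3LYP-D3(BJ)/def2-SVP in the gas phase, and a barrier is counted from the minimum at the reactant end of the path.

We take the shifts and then the barriers, one level at a time. The calculation gives us that in electronic energy in the gas phase, the change from B3LYP-D3(BJ)/def2-SVP to M06-2X/def2-TZVP//B3LYP-D3(BJ)/def2-SVP raises the barrier, counted from the minimum at the reactant end of the path, by 2.9 kcal/mol. For the next level the calculation gives that in electronic energy in the gas phase, the change from B3LYP-D3(BJ)/def2-SVP to ωB97M-V/def2-TZVP//B3LYP-D3(BJ)/def2-SVP raises the barrier, counted from the minimum at the reactant end of the path, by 2.3 kcal/mol.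

Now the barriers themselves, in the same order of levels. According to the calculation, with the saddle point and the minima on both sides kept as optimised at B3LYP-D3(BJ)/def2-SVP, the barrier in electronic energy above the minimum at the reactant end of the path in the gas phase comes to 109.5 kcal/mol at B3LYP-D3(BJ)/def2-SVP, 112.4 kcal/mol at M06-2X/def2-TZVP and 111.8 kcal/mol at ωB97M-V/def2-TZVP.

What about the energy of the charge-separated product against the reactant? At the geometry's own level the calculation gives a 76.9 kcal/mol reaction energy in electronic energy between the minima at the two ends of the path at B3LYP-D3(BJ)/def2-SVP in the gas phase. Next on the board we write a 70.9 kcal/mol reaction energy in electronic energy between the minima at the two ends of the path at M06-2X/def2-TZVP//B3LYP-D3(BJ)/def2-SVP in the gas phase. For the remaining level the calculation gives a 71.6 kcal/mol reaction energy in electronic energy between the minima at the two ends of the path at ωB97M-V/def2-TZVP//B3LYP-D3(BJ)/def2-SVP in the gas phase.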